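Take the two molecules as drawn, and read them before you do anything else. Here is the azide, `CC(C)[N:2]=[N+:3]=[N-:4]`. The isopropyl group sits on N2, N3 stands in the middle of the chain, and N4 at the far end carries no group at all. Here is the alkyne, `c1cc([C:1]#[CH:5])co1`. A furan ring sits on C1, and C5 at the other end of the triple bond carries a hydrogen.

What can these two partners do? N2 and N4 must each find a carbon, and you have two ways of pairing them. The first path joins the substituted carbon to the terminal nitrogen: `CC(C)[N:2]=[N+:3]=[N-:4].c1cc([C:1]#[CH:5])co1>>CC(C)[n:2]1[n:3][n:4][c:1](-c2ccoc2)[cH:5]1`. On this path N2-C5 forms and N4-C1 forms, and you arrive at `CC(C)n1cc(-c2ccoc2)nn1`. The second path joins the substituted carbon to the substituted nitrogen: `CC(C)[N:2]=[N+:3]=[N-:4].c1cc([C:1]#[CH:5])co1>>CC(C)[n:2]1[n:3][n:4][cH:5][c:1]1-c1ccoc1`. Here N2-C1 forms and N4-C5 forms, and you arrive at `CC(C)[n:2]1[n:3][n:4][cH:5][c:1]1-c1ccoc1`. Both products hold a ring of five atoms, made of three nitrogens and two carbons. Now look at where the groups end up. In `CC(C)[n:2]1[cH:5][c:1](-c2ccoc2)[n:4][n:3]1`, C5 lies between N2 and C1. In `CC(C)[n:2]1[n:3][n:4][cH:5][c:1]1-c1ccoc1`, N2 and C1 are neighbours, and the isopropyl group and the furan ring stand on adjacent ring atoms.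

What would a forecaster make of this from the drawings alone? The forecaster reasoned that the closeness of the isopropyl group and the furan ring would tell against the second path. It thought that the electronic preferences of the two partners would largely cancel. The forecaster expected that the first path would have the lower barrier.

The level is ωB97M-V/def2-TZVP//B3LYP-D3(BJ)/def2-SVP in the gas phase, the energies are given in electronic energy and a barrier is counted from the separated molecules, unless something else is named. The blind forecast that the substituted carbon at terminal nitrogen path would have the lower barrier does not hold: the barrier in electronic energy above the separated molecules at ωB97M-V/def2-TZVP//B3LYP-D3(BJ)/def2-SVP in the gas phase on the substituted carbon at terminal nitrogen path, 19.4 kcal/mol, and that on the substituted carbon at substituted nitrogen path, 18.9 kcal/mol, are about the same. Set side by side as a gap, the barrier in electronic energy above the separated molecules at ωB97M-V/def2-TZVP//B3LYP-D3(BJ)/def2-SVP in the gas phase of the substituted carbon at substituted nitrogen path and that of the substituted carbon at terminal nitrogen path lie 0.5 kcal/mol apart, which counts as about the same. Is there a winner to name? The substituted carbon at substituted nitrogen path and the substituted carbon at terminal nitrogen path lie too close to name a winner.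

Now walk each path to its transition state, where the reacting atoms form a ring of five atoms. The bond orders are of Wiberg's kind, in the IAO basis and the charges are IAO charges, at B3LYP-D3(BJ)/def2-SVP. How far have the new bonds come on the first path? N4-C1 at the transition state of the substituted carbon at terminal nitrogen path, 2.26 Å, is longer than N2-C5, 2.14 Å. And in terms of progress, at the transition state of the substituted carbon at terminal nitrogen path, N2-C5 and N4-C1 are about equally far along. What do you find when you pair the atoms the other way? N2-C1 at the transition state of the substituted carbon at substituted nitrogen path, 2.23 Å, is longer than N4-C5, 2.13 Å. Measured by progress again, at the transition state of the substituted carbon at substituted nitrogen path, N4-C5 and N2-C1 are about equally far along. Where do these saddle points stand along the way from reactants to products? The transition state is early in both paths.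

What about the charges? The two paths are about the same in the charge on N2 and the charge on N4, all at the transition state. So turn to the two carbons, the atoms that trade partners between the paths. The first path has C5 with a charge of -0.21 e at the transition state of the substituted carbon at terminal nitrogen path and C1 with a charge of -0.05 e. The second path has C5 with a charge of -0.22 e at the transition state of the substituted carbon at substituted nitrogen path and C1 with a charge of -0.02 e.

Follow both paths on to their products, and compare what you find there. The reaction energy in electronic energy between the separate, relaxed molecules of the two sides at ωB97M-V/def2-TZVP//B3LYP-D3(BJ)/def2-SVP in the gas phase on the substituted carbon at substituted nitrogen path, -73.8 kcal/mol, is higher than that on the substituted carbon at terminal nitrogen path, -75.0 kcal/mol. How far does the gap between the barriers hang on the method? Here, the barrier in electronic energy above the separated molecules at B3LYP-D3(BJ)/def2-SVP in the gas phase on the substituted carbon at terminal nitrogen path, 13.6 kcal/mol, and that on the substituted carbon at substituted nitrogen path, 13.3 kcal/mol, are about the same.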